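Bonds to make in `[H]/N=[C:9]1/C[C:6]1(O)[OH:7].O=[C:1]=[O:2]>>[H]/N=[C:9](/C[C:6](O)=[O:7])[C:1](=O)[OH:2]`: C1-C9 and O2-H7; bonds to break: C6-C9 and O7-H7. A carbon-carbon bond forms, a hydrogen-oxygen bond forms, a carbon-carbon bond breaks, a hydrogen-oxygen bond breaks, a carbon-oxygen single bond becomes a double bond and a carbon-oxygen double bond becomes a single bond: this pattern the step shares with the other members of its class, steps that start from two molecules, all from a public data set, all recomputed alike. The sorting looks at the changing bonds and at which of them share an atom, at nothing beyond in the molecules; the members hold up to 10 non-hydrogen atoms. The organic partner is a cyclopropane ring of C9, C6 and one unlabelled methylene carbon. C9 is the ring carbon with the imine, a carbon-nitrogen double bond running out of the ring to a nitrogen that carries one hydrogen. C6 is the ring carbon with two hydroxy groups, and O7 with its H7 is one of those two. The other partner is carbon dioxide, with C1 as its central carbon and O2 as one of its two oxygens. C6-C9 is a ring bond, so breaking it opens the cyclopropane. H7 changes oxygens, from O7 to O2. C6-O7 rises to a double bond and C1-O2 drops to a single bond. At the saddle point the reacting atoms C1, O2, H7, O7, C6 and C9 form a ring of six atoms. New in the product: an open chain in which C9 bears a carboxylic acid group built on C1, and C6 is a carboxylic acid group of its own, joined to C9 through the methylene carbon. Electronic energies in the gas phase, barriers from the separated molecules; both levels on geometries from B3LYP-D3(BJ)/def2-SVP. Between M06-2X/def2-TZVP and ωB97M-V/def2-TZVP this step's barrier moves by -0.6 kcal/mol: from 29.9 kcal/mol to 29.3 kcal/mol. Its class, 119 steps computed alike, has a median of +1.4 kcal/mol for that change, with eight of ten from -0.2 kcal/mol to +2.2 kcal/mol: this step lies under the lower end of that span. The class's median move, +1.4 kcal/mol, is smaller than the allowance, so it is the allowance that counts; the barrier at ωB97M-V/def2-TZVP of a next step computed alike is estimated by its barrier at M06-2X/def2-TZVP with the class's median added, give or take 1.6 kcal/mol: eight of ten or more of the counted steps lay inside. With nothing added this step's barriers at M06-2X/def2-TZVP and at ωB97M-V/def2-TZVP lie 0.6 kcal/mol apart; the class's median added gives a sum of 31.3 kcal/mol, 2.0 kcal/mol away: outside the allowance; on this step the median added makes the miss larger, not smaller. This step belongs to the 119 steps counted.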